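The bonds to be made and broken can be read from the atom labels in `C/[N:5]=[C:6](\C)[CH-:3][N+:7]#[C:2]c1cccc([N+](=O)[O-])c1>>C[n:5]1[c:6](C)[cH:3][n:7][c:2]1-c1cccc([N+](=O)[O-])c1`. The step drawn here, read from left to right, is a ring closure of a C-imidoyl nitrile ylide to an imidazole.

One bond has to be made, C2-N5, and no bond has to be broken outright. The reactant is an open chain, and its reacting atoms run in the sequence N5, C6, C3, N7, C2. N5 sits at one end of this sequence. It carries a methyl group and has a double bond to C6. C6 carries another methyl group and has a single bond to C3. C3 carries one hydrogen and the formal negative charge. N7 carries the formal positive charge; it has a single bond to C3 and a triple bond to C2. C2 sits at the other end of the sequence, and its only other neighbour is a carbon of a benzene ring. That ring has a nitro group meta to the point where C2 is attached. The whole molecule is neutral, with the two formal charges on neighbouring atoms.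

The product holds a new five-membered ring, closed by the new C2-N5 bond. In a Kekulé drawing of that ring, C6-N5 drops to a single bond, C3-C6 rises to a double bond, and C2-N7 goes from a triple bond to a double bond. N5 now bears its methyl group and two ring bonds, C2 keeps the nitrophenyl group, and N7 carries no substituent. The product shows no formal charge on any ring atom.

On geometries from B3LYP-D3(BJ)/def2-SVP throughout: electronic energies in the gas phase, with barriers from the reactant at its lowest located minimum. From B3LYP/def2-SVP to B3LYP-D3(BJ)/def2-SVP this step's barrier goes from 1.9 kcal/mol to 1.4 kcal/mol: by -0.5 kcal/mol. Eight of ten of the 42 steps of its class computed alike show a move between -1.2 kcal/mol and 0.0 kcal/mol, with a median of -0.9 kcal/mol: this step lies inside that span. In eight of ten or more of these steps the class's median, added to the barrier at B3LYP/def2-SVP, gave the barrier at B3LYP-D3(BJ)/def2-SVP to within 0.9 kcal/mol: on a next step of the class computed alike allow for that much. This step's own sum, 1.0 kcal/mol, misses its barrier at B3LYP-D3(BJ)/def2-SVP by 0.4 kcal/mol: within the allowance; with nothing added the two barriers lie 0.5 kcal/mol apart; this step is one of the 42 steps counted.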